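I start with the drawing and read off what sits where. The reactant is `COC(=O)[C:4]1=[C:8](C=O)[CH2:9][C:3](=[O:5])[CH2:2]1`. Its ring has five atoms. C3 is the ring carbonyl carbon, and it carries O5. C2 and C9 are the two methylene carbons, one on each side of C3. C4 is bonded to C2 and carries the ester group. C8 is bonded to C9 and carries the aldehyde group. C4 and C8 share the ring's double bond. So each methylene carbon has a neighbour with a carbonyl group attached, and C3 sits between the two methylene carbons.

I write the step down next: `COC(=O)[C:4]1=[C:8](C=O)[CH2:9][C:3](=[O:5])[CH2:2]1>>COC(=O)[C:4]([C:8](C=O)=[CH2:9])=[CH2:2].[C-:3]#[O+:5]`. On the right I find `[CH2:9]=[C:8](C=O)[C:4](=[CH2:2])C(=O)OC` and `[C-:3]#[O+:5]`. I list the bonds. C9-C3 breaks. C2-C3 breaks. C9-C8 rises to a double bond. C4-C2 rises to a double bond. C8-C4 drops to a single bond. C3-O5 rises to a triple bond. C3 leaves with O5 and keeps no other partner. In the open chain, C4 and C8 are the inner carbons, and C2 and C9 are the methylene ends. The ester group stays on C4. The aldehyde group stays on C8. The step drawn here, read from left to right, is a cheletropic loss of carbon monoxide from a cyclic ketone to a diene.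

Before any number, I set down what a blind forecaster made of these structures. The forecaster judged the loss of both bonds to C3 thermally allowed as a single concerted event. It concluded that the path would have one transition state and no intermediate. The forecaster reasoned that radical and allylic character would build on each methylene carbon as its bond to C3 lengthened. It thought that this character would be relayed onto C4 or C8 and their groups, but it mistakenly paired C9 with C8 and the aldehyde group, whereas the allylic relay runs from C9 to C4 and from C2 to C8. The forecaster judged the aldehyde group the better stabilizer of that character. From that mistaken pairing, it concluded that C9-C3 would change before C2-C3. The forecaster reasoned that two sigma bonds would have to stretch before the new pi system could compensate. The forecaster judged the height of the barrier from that cost. The forecaster assumed a roughly thermoneutral step. It concluded that the transition state would be central, with the breaking bonds stretched and the new double bonds only partly formed.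

That leaves me four questions: how many stages, how high, where the transition state sits, and which bond goes when. I take them one by one.

How many stages does the path have? The blind forecast that the path would run in one stage holds: the path runs in one stage.

Now I walk along it. Unless something else is named, an energy here is an electronic energy at B3LYP-D3(BJ)/def2-SVP in the gas phase, and a barrier is counted from the minimum at the reactant end of the path. Charges are IAO charges and bond orders are Wiberg bond orders in the IAO basis. I look at C9-C3 and C2-C3 on the climb. 49% into the stretch of the path in which the bonds change, the electronic energy at B3LYP-D3(BJ)/def2-SVP in the gas phase stands at 53.2 kcal/mol above the minimum at the reactant end of the path; C9-C3 is 2.06 Å long (bond order 0.48), C2-C3 is 2.13 Å long (0.43).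

How high is the saddle point? The calculation gives a barrier in electronic energy above the minimum at the reactant end of the path at B3LYP-D3(BJ)/def2-SVP in the gas phase that comes to 53.8 kcal/mol. Right beside it stands a barrier in electronic energy above the minimum at the reactant end of the path at ωB97M-V/def2-TZVP//B3LYP-D3(BJ)/def2-SVP in the gas phase that comes to 55.3 kcal/mol. On the height of the saddle point, the blind forecast of 44.0 kcal/mol for the barrier in electronic energy above the minimum at the reactant end of the path at B3LYP-D3(BJ)/def2-SVP in the gas phase came out 9.8 kcal/mol too low.

Where along the stretch does the transition state sit? The transition state lies at 55% of the stretch of the path in which the bonds change. The blind forecast that the transition state would be central does not hold: judged by how far the bond changes have come, the transition state is late.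

Do the two bonds to C3 change together or one after the other? I take each bond in turn. C9-C3 is half changed at 49% of the stretch of the path in which the bonds change. C2-C3 is half changed at 46% of that stretch. C2-C3 and C9-C3 are about equally far along at the transition state. The blind forecast that C9-C3 would change before C2-C3 along the path stays open: the calculation does not settle it.

I go past the transition state now and look at the same two bonds once more. 96% into the stretch of the path in which the bonds change, the electronic energy at B3LYP-D3(BJ)/def2-SVP in the gas phase stands at 41.4 kcal/mol above the minimum at the reactant end of the path; C9-C3 is 2.64 Å long (bond order 0.06), C2-C3 is 2.68 Å long (0.06). The point at 96% of that stretch is not the path's end: its energy stands 9.9 kcal/mol above the minimum at the product end of the path. The step comes with a reaction energy of 31.5 kcal/mol in electronic energy between the minima at the two ends of the path at B3LYP-D3(BJ)/def2-SVP in the gas phase. In electronic energy at this level, the step is more uphill than the roughly thermoneutral one that the forecaster assumed. On the same geometries the more reliable ωB97M-V/def2-TZVP gives this step a reaction energy of +25.9 kcal/mol.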